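`O=C(C(F)(F)F)[C:3]([CH:9]=[C:10]=[O:6])=[O:8].FC(F)(F)[CH:1]=[O:2]>>O=C(C(F)(F)F)[C:3]1=[CH:9][C:10](=[O:6])[O:2][C@@H:1](C(F)(F)F)[O:8]1`

`O=C(C(F)(F)F)[C:3]([CH:9]=[C:10]=[O:6])=[O:8].[CH2:1]=[O:2]>>O=C(C(F)(F)F)[C:3]1=[CH:9][C:10](=[O:6])[O:2][CH2:1][O:8]1`

The pair shown is made of two reactions of a single class: from left to right as drawn, a [4+2] cycloaddition of an alpha-oxoketene with a carbonyl compound to a 1,3-dioxin-4-one each time.

Same in both reactions: the left-hand side holds the same alpha-oxoketene, with O8 on C3, then C9, then C10, and O6 on C10. C3 also carries a carbonyl group with a trifluoromethyl group of its own, present in both members and on both sides, and separate from the group that is varied. The second molecule on the left is a carbonyl compound, with C1 double-bonded to O2.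

The right-hand side of each reaction is one molecule. It has a six-membered ring with two oxygen atoms bridged by one carbon, plus a carbonyl group on the ring. Going round the ring, the atoms are C3, C9, C10, O2, C1 and O8.

New on the right are two bonds: O8-C1 forms, and C10-O2 forms. Three double bonds of the left-hand side are gone: O8-C3 drops to a single bond, C9-C10 drops to a single bond, and C1-O2 drops to a single bond. C3-C9 rises to a double bond.

The one changed group is on C1. The trifluoromethyl member has a trifluoromethyl group there beside a hydrogen, and the hydrogen member has a second hydrogen in that place. On the left, the group sits on the carbonyl carbon C1. On the right, it sits on the same atom, now the ring carbon between O2 and O8. On both sides, then, it stands directly on an atom whose bonds change.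

One definition serves both members: right-hand side less left-hand side, taken between the separate, relaxed molecules of the two sides; which member has the lower, that is the more negative, reaction energy is said only for differences above 1.0 kcal/mol; the same structures, optimised at B3LYP-D3(BJ)/def2-SVP, are used for both kinds of energy, and the harmonic frequencies come from that level; only the kind of energy changes; level and medium stay B3LYP-D3(BJ)/def2-SVP and the gas phase; each free energy is that of ideal gases at 1 atm and 298.15 K; two molecules end as one in both reactions: translation and rotation are given up for vibration, a loss of entropy that the free energy counts and the electronic energy does not.

Taken in electronic energy, the reaction energy is -31.3 kcal/mol in the trifluoromethyl member's case and -33.4 kcal/mol in the hydrogen member's, so that the hydrogen member lies 2.1 kcal/mol lower.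

The trifluoromethyl member has a reaction energy of -12.5 kcal/mol in free energy, the hydrogen member one of -14.9 kcal/mol; the difference comes to 2.4 kcal/mol, and the lower value belongs to the hydrogen member.

The difference, the hydrogen member's reaction energy less the trifluoromethyl member's, is itself a reaction energy: that of a formal exchange, the hydrogen member's reaction run forwards and the trifluoromethyl member's run backwards.

From electronic energy to free energy, +18.8 kcal/mol is the shift of the trifluoromethyl member's reaction energy and +18.5 kcal/mol that of the hydrogen member's; with its sign, the difference is -2.1 kcal/mol before and -2.4 kcal/mol after the change, 0.3 kcal/mol apart.

In this class, where 824 pairs of 468 reactions are counted, this change of the kind of energy shifts a reaction energy by 19.7 kcal/mol and the difference within a pair by 0.4 kcal/mol, median sizes; in eight pairs out of ten the difference changes by at most 0.8 kcal/mol; ranking is possible in electronic energy for 551 pairs: in free energy the ranking comes out the same in 498, opposite in 3, too close to call in 50; this pair is part of that count.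

In the case of one more pair from this class, take the difference in free energy to be its value in electronic energy: within 0.8 kcal/mol of that value eight times out of ten; the lower member stays the lower in 498 of 551 pairs that can be ranked; single reaction energies are shifted at least twice as much, 19.7 kcal/mol against 0.4 kcal/mol in the median; the counts compare one setting with the other and give no verdict on the harmonic treatment.

Carried over unchanged, this pair's difference would be off by 0.3 kcal/mol, within the 0.8 kcal/mol allowed; in electronic energy as in free energy, the lower reaction energy belongs to the hydrogen member.

How often such an estimate holds was counted on some computed cases of the class; for further cases it may hold less often.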